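Start with what sits where. The first partner, `[BH3-:9][NH2+:8]C1CC1`, is built on a three-membered carbon ring. That ring hangs on N8, and N8 also carries H8, a second hydrogen and the boron B9. As drawn, N8 bears a plus charge and B9 a minus charge, and B9 carries H9 and two further hydrogens. The second partner, `C[C@@H](F)[CH:3]=[O:5]`, is an aldehyde: C3 is double-bonded to O5 and carries one hydrogen, and next to C3 stands a carbon with a fluorine and a methyl group on it.

Written out with labels, the reaction is `C1CC1[NH2+:8][BH3-:9].C[C@@H](F)[CH:3]=[O:5]>>C1CC1[NH:8][BH2:9].C[C@@H](F)[CH2:3][OH:5]`. As drawn, from left to right, this step is a transfer of two hydrogens from an amine borane to a carbonyl group. So H8 has to leave N8 for O5, and H9 has to leave B9 for C3. Two bonds form, H8-O5 and H9-C3, and two break, H8-N8 and B9-H9. C3-O5 drops to a single bond. What comes out is `C[C@@H](F)CO`, an alcohol with the fluorine-bearing carbon untouched, and `[BH2:9][NH:8]C1CC1`, where N8 and B9 stay joined, each of them now without a formal charge.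

How the two hydrogens travel and what the crossing costs are the open matters, and here the calculation takes over. Unless something else is named, barriers are counted from the complex of the two partners and given in electronic energy, in the gas phase, at B3LYP-D3(BJ)/def2-SVP. Charges are IAO charges and bond orders are Wiberg bond orders in the IAO basis.

Take H8 and H9, the two atoms on the move. 2% of the way along the stretch of the path in which the bonds change, the electronic energy at B3LYP-D3(BJ)/def2-SVP in the gas phase lies 3.8 kcal/mol above the complex of the two partners; H8-O5 measures 1.80 Å (bond order 0.07), H9-C3 measures 2.03 Å (0.07), H8-N8 measures 1.04 Å (0.82), B9-H9 measures 1.23 Å (0.89). Where does the transition state lie? The transition state is reached at 43% of the stretch of the path in which the bonds change. At that spot, stay with the same four bonds: H8-O5, H9-C3, H8-N8 and B9-H9. 43% of the way along the stretch of the path in which the bonds change, the electronic energy at B3LYP-D3(BJ)/def2-SVP in the gas phase lies 6.6 kcal/mol above the complex of the two partners; H8-O5 measures 1.44 Å (bond order 0.23), H9-C3 measures 1.40 Å (0.40), H8-N8 measures 1.11 Å (0.65), B9-H9 measures 1.35 Å (0.53). At 43% of that stretch the path is not yet at its end: the energy there lies 26.3 kcal/mol above the minimum at the product end of the path. The step comes out with a -19.7 kcal/mol reaction energy at B3LYP-D3(BJ)/def2-SVP in the gas phase, in electronic energy, between the minima at the two ends of the path.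

How high is the climb to the transition state? The calculation arrives at a barrier of 6.6 kcal/mol at B3LYP-D3(BJ)/def2-SVP in the gas phase, in electronic energy, above the complex of the two partners. Beside it stands a barrier of 10.9 kcal/mol at ωB97M-V/def2-TZVP//B3LYP-D3(BJ)/def2-SVP in the gas phase, in electronic energy, above the complex of the two partners.

Do H8-O5 and H8-N8 change together or one after the other? Along the path H8-O5 and H8-N8 change together. How do B9-H9 and H9-C3 stand against each other at the transition state? B9-H9 and H9-C3 are about equally far along at the transition state. How far have the four bonds come there? At the transition state the four forming and breaking bonds stand, on average, at 34% of their change in bond order; under 40% counts as early and over 60% as late, so it is early; the per cent of the stretch measures something else, the place on the way. The path has a single stage.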